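`c1ccc(O/[CH:3]=[CH:5]/[O:1][CH2:9][C:6]#[CH:7])cc1>>c1ccc(O[C@@H:3]([CH:7]=[C:6]=[CH2:9])[CH:5]=[O:1])cc1`

`Clc1ccccc1/[CH:3]=[CH:5]/[O:1][CH2:9][C:6]#[CH:7]>>Clc1ccccc1[C@@H:3]([CH:7]=[C:6]=[CH2:9])[CH:5]=[O:1]`

Each of the two reactions drawn here, read from left to right, is a propargyl Claisen-type [3,3]-sigmatropic rearrangement to an allene.

The single change between the two structures is the group on C3: the phenoxy member bears a phenoxy group there, joined through its oxygen, and the 2-chlorophenyl member bears a benzene ring joined through carbon, with chlorine on the ring carbon next to the point of attachment. The remainder is common to both reactants, each a propargyl vinyl ether: C3 is double-bonded to C5, C5 carries O1, and O1 leads through the methylene carbon C9 to C6, which is triple-bonded to the terminal carbon C7. In both reactions C3-C7 forms and O1-C9 breaks. In the same step C5-O1 rises to a double bond, C3-C5 drops to a single bond, C9-C6 rises to a double bond and C6-C7 drops to a double bond. The reacting atoms C3, C5, O1, C9, C6 and C7 form a ring of six atoms at the transition state. The varied group stands directly on C3, the carbon that takes up the new bond. Each product is an aldehyde with C5 as its carbonyl carbon; C3 is a stereocentre holding hydrogen, the varied group, C5 and the allene unit of C7, C6 and the terminal methylene carbon C9.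

The kind of energy and the level stay the same throughout: electronic energy, at B3LYP-D3(BJ)/def2-SVP; gaps of 1.0 kcal/mol or less are left uncalled; the two barriers have the same kind of zero: the reactant at its lowest located minimum; no structure is optimised anew in the solvent model: the geometries are the gas-phase ones. The phenoxy member comes to a barrier of 24.0 kcal/mol in the gas phase, the 2-chlorophenyl member to one of 27.1 kcal/mol: the two lie 3.1 kcal/mol apart, and the phenoxy member has the lower barrier. The phenoxy member's barrier stands at 24.8 kcal/mol and the 2-chlorophenyl member's at 27.7 kcal/mol in a conductor-like polarizable continuum model of acetonitrile; the phenoxy member's is the lower by 2.9 kcal/mol. Going from the gas phase to the conductor-like model of acetonitrile, the barrier of the phenoxy member moves by +0.8 kcal/mol, that of the 2-chlorophenyl member by +0.6 kcal/mol; with its sign, as the 2-chlorophenyl member's barrier less the phenoxy member's, the gap reads +3.1 kcal/mol and then +2.9 kcal/mol: a move of 0.2 kcal/mol. Across 79 counted pairs of 54 reactions in this class, by size, the median move is 0.5 kcal/mol for a barrier and 0.4 kcal/mol for a gap, and eight gaps of ten move by 0.7 kcal/mol or less; of the 64 pairs whose gap is called in the gas phase, the order in the conductor-like model of acetonitrile is the same in 62, the reverse in none and too close to call in 2; this pair is among those counted. When a further pair of the class is taken up, carry the gap over from the gas phase to the conductor-like model of acetonitrile unchanged and allow 0.7 kcal/mol, which covers eight cases of ten; a single barrier moves further, though by less than twice as much: 0.5 kcal/mol in the median against 0.4 kcal/mol; how true the continuum model is lies outside these numbers. This pair's gap moves by 0.2 kcal/mol, within the allowance of 0.7 kcal/mol; the order of the two holds, with the phenoxy member the lower in the gas phase as in the conductor-like model of acetonitrile.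

How often such an estimate holds was counted on some computed cases of the class; for further cases it may hold less often.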